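`CS[C@@H]1C[C@:4]2(C)[N:5]=[CH:9][C@H:1]1[N:3]=[N:8]2>>CS[C@@H]1C[C:4](C)=[N:5][CH:9]=[CH:1]1.[N:3]#[N:8]`

`C[C@:4]12C[C@H](C3CC3)[C@H:1]([CH:9]=[N:5]1)[N:3]=[N:8]2>>C[C:4]1=[N:5][CH:9]=[CH:1][C@@H](C2CC2)C1.[N:3]#[N:8]`

As drawn, from left to right, either reaction is a retro-Diels-Alder loss of dinitrogen from the bridged adduct of an azine and an alkene or allene.

Same in both the methylthio member and the cyclopropyl member: the bicyclic skeleton and all the reacting atoms. Each reactant has three bridges of two atoms each between two bridgehead carbons. Those bridgeheads are C1 and C4, and C4 also carries a methyl group. One bridge runs from C4 through N5 and C9 to C1, with a double bond between N5 and C9. Another runs from C4 through N8 and N3 to C1, with a double bond between N8 and N3. The third runs from C4 through a methylene and a substituted ring carbon to C1. C4-N8 and N3-C1 are the two bonds that break. C4-N5 rises to a double bond, C1-C9 rises to a double bond, and C9-N5 drops to a single bond. N8-N3 becomes the triple bond of dinitrogen, which leaves as one product. The one change sits on that substituted ring carbon: a methylthio group in the methylthio member, a cyclopropyl group in the cyclopropyl member. That carbon is bonded directly to C1: the group stands next to a reacting atom, on none itself. The other product is a ring of six atoms, one of them nitrogen, still bearing the group.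

All barriers here are electronic energies from one level, B3LYP-D3(BJ)/def2-SVP; both members' barriers are counted from the reactant at its lowest located minimum; the energies in both media rest on the geometries optimised in the gas phase; no lower barrier is named where the two lie within 1.0 kcal/mol.

In the gas phase one finds a barrier of 6.0 kcal/mol for the methylthio member and of 7.3 kcal/mol for the cyclopropyl member; the methylthio member's is the lower by 1.3 kcal/mol.

For the methylthio member the barrier in a conductor-like polarizable continuum model of acetonitrile is 7.9 kcal/mol, for the cyclopropyl member it is 9.0 kcal/mol; between the two lies a gap of 1.1 kcal/mol, the methylthio member being the lower.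

From the gas phase to the conductor-like model of acetonitrile the methylthio member's barrier moves by +1.9 kcal/mol and the cyclopropyl member's by +1.7 kcal/mol: the gap (the cyclopropyl member's barrier less the methylthio member's) goes from +1.3 kcal/mol to +1.1 kcal/mol and so moves by 0.2 kcal/mol.

For the 416 pairs counted in this class, which 385 reactions make up, a single barrier moves by a median of 1.7 kcal/mol, the gap of a pair by a median of 0.1 kcal/mol, signs left aside; eight of ten gaps stay within 0.3 kcal/mol; of the 71 pairs with a called gap in the gas phase the order is the same in the conductor-like model of acetonitrile for 44, the other way round for none and too close to call for 27; this pair is one of those counted.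

Where a further pair of the class comes in, the gap in the gas phase stands for the gap in the conductor-like model of acetonitrile, give or take 0.3 kcal/mol in eight cases of ten; against a gap's 0.1 kcal/mol, a barrier's own median move is 1.7 kcal/mol: twice as much or more; how true the continuum model is lies outside these numbers.

Here the gap moves by 0.2 kcal/mol, which is within the allowance of 0.3 kcal/mol; and the order stands: the lower barrier is the methylthio member's in the gas phase and in the conductor-like model of acetonitrile.

How often such an estimate holds was counted on some computed cases of the class; for further cases it may hold less often.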